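`C[C@H:4]1O[CH-:6][NH+:2]=[N:7]1`

Let us put the bond changes on the board. C4-H4 breaks and C6-H4 forms: one hydrogen leaves C4 and arrives at C6. Here is the whole step with its labels: `C[C@H:4]1O[CH-:6][NH+:2]=[N:7]1>>C[C:4]1=[N:7][NH:2][CH2:6]O1`.

We read the reactant `C[C@H:4]1O[CH-:6][NH+:2]=[N:7]1` as drawn. It is a five-membered ring. C4 carries a methyl group and H4, and it is bonded to the ring oxygen and to N7. C6 sits on the other side of that oxygen, bears a formal negative charge, and is bonded to N2, which bears the formal positive charge and is drawn with a double bond to N7. In the product `C[C:4]1=[N:7][NH:2][CH2:6]O1` both formal charges are gone, C6 is a methylene carbon, and the double bond is drawn between C4 and N7, so C4-N7 rises to a double bond and N2-N7 drops to a single bond. C4 and C6 are not bonded to each other; the oxygen lies between them. At the saddle point the reacting atoms form a ring of four atoms.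

The geometries we work with, the saddle point and the minima on both sides, come from B3LYP-D3(BJ)/def2-SVP in the gas phase. The other levels are single points on those geometries. That leaves us with questions. How high is the climb for this hydrogen transfer? How much does that number move when we change the level? And what does the reaction energy do alongside?

A convention, so that we all read the board alike: unless something else is named, an energy here is an electronic energy at B3LYP-D3(BJ)/def2-SVP in the gas phase, and a barrier is counted from the minimum at the reactant end of the path.

We take the shifts to begin with, one level after another. In the calculation, going from B3LYP-D3(BJ)/def2-SVP to M06-2X/def2-TZVP//B3LYP-D3(BJ)/def2-SVP, in electronic energy in the gas phase, moves the barrier, counted from the minimum at the reactant end of the path, by 0.2 kcal/mol, which counts as about the same. For the next level, going from B3LYP-D3(BJ)/def2-SVP to ωB97M-V/def2-TZVP//B3LYP-D3(BJ)/def2-SVP, in electronic energy in the gas phase, lowers the barrier, counted from the minimum at the reactant end of the path, by 1.3 kcal/mol.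

Now the barriers themselves, in that order of levels: on the geometries optimised at B3LYP-D3(BJ)/def2-SVP, the saddle point's and those of the minima on both sides, the barrier in electronic energy above the minimum at the reactant end of the path in the gas phase comes to 32.5 kcal/mol at B3LYP-D3(BJ)/def2-SVP, 32.7 kcal/mol at M06-2X/def2-TZVP and 31.2 kcal/mol at ωB97M-V/def2-TZVP.

The reaction energies get their own corner of the board. The geometry's own level yields a reaction energy of -30.9 kcal/mol in electronic energy between the minima at the two ends of the path at B3LYP-D3(BJ)/def2-SVP in the gas phase. The single points then give us a reaction energy of -33.7 kcal/mol in electronic energy between the minima at the two ends of the path at M06-2X/def2-TZVP//B3LYP-D3(BJ)/def2-SVP in the gas phase. Beside it we write a reaction energy of -33.4 kcal/mol in electronic energy between the minima at the two ends of the path at ωB97M-V/def2-TZVP//B3LYP-D3(BJ)/def2-SVP in the gas phase.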